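Which bonds change in `F[C:1]([CH:2]=[CH2:9])=[CH2:7].C[N:5]=[O:4]>>C[N:5]1[CH2:7][C:1](F)=[CH:2][CH2:9][O:4]1`, and how high is its barrier?

The bonds change in the ring of six reacting atoms at the exo saddle point: C7, C1, C2, C9, O4 and N5. The step drawn here, read from left to right, is a hetero-Diels-Alder reaction of a diene with a heterodienophile.

The diene `[CH2:9]=[CH:2][C:1](=[CH2:7])F` has its double bonds at C7-C1 and C2-C9, with fluorine on C1, and C7 and C9 are its two methylene ends. The heterodienophile `C[N:5]=[O:4]` is nitrosomethane: a methyl group on N5, which is doubly bonded to O4. Two bonds form, C7-N5 and C9-O4. C7-C1, C2-C9 and N5-O4 each drop to a single bond, and C1-C2 rises to a double bond. The product `C[N:5]1[CH2:7][C:1](F)=[CH:2][CH2:9][O:4]1` is a ring of six atoms with N5 bonded to O4; N5 bears the methyl group, and C1 bears fluorine on the new double bond.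

One level throughout, B3LYP-D3(BJ)/def2-SVP, gas phase, geometries and harmonic frequencies included; in this class two molecules meet at the saddle point; each barrier is taken from the separated molecules. To the electronic barrier is added the change in zero-point energy, the energy that a molecule's vibrations keep even at absolute zero. +2.0 kcal/mol: that is the correction of this step, whose barrier is 12.8 kcal/mol in electronic energy and 14.8 kcal/mol with zero-point energy. In the 630 steps counted for this class the median correction is +2.0 kcal/mol, four in five from +1.4 kcal/mol to +2.5 kcal/mol; this step's correction lies inside that range. To estimate a further step of this class, add 2.0 kcal/mol to its electronic barrier and expect to be within 0.6 kcal/mol, as for at least four in five counted steps. On this step the rule predicts 14.8 kcal/mol, the calculation finds 14.8 kcal/mol, 0.0 kcal/mol away, inside the margin. With the geometries unchanged, a better level, ωB97M-V/def2-TZVP, gives this step an electronic barrier of 23.0 kcal/mol.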